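Exam question: follow the reaction `C/[N+:6]([CH2-:7])=[CH:2]\C.C[C:9](C)=[CH:1]CC#N>>C[N:6]1[CH2:7][C:9](C)(C)[C@@H:1](CC#N)[C@H:2]1C` along its path and state where its transition state lies and how high its barrier stands.

In the left-hand reactant, N6 carries a methyl group and the formal positive charge. N6 is joined to C7, a methylene end with the formal negative charge, and double-bonded to C2, which carries a methyl group and one hydrogen. In the alkene, C9 carries two methyl groups and no hydrogen, and it is double-bonded to C1, which carries the cyanomethyl group and one hydrogen.

On the right, the product `C[C@@H:2]1[C@H:1](CC#N)[C:9](C)(C)[CH2:7][N:6]1C` is a neutral ring of five atoms: N6, C7, C9, C1 and C2. Every substituent named above stays where it was: the methyl group on N6, the methyl group on C2, the two methyl groups on C9 and the cyanomethyl group on C1. C1 and C2 are drawn with defined stereochemistry.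

Two bonds form, C2-C1 and C7-C9. C2-N6 and C1-C9 each drop to a single bond. The step drawn here, read from left to right, is a 1,3-dipolar cycloaddition of an azomethine ylide to an alkene.

For the numbers below, the level is B3LYP-D3(BJ)/def2-SVP in the gas phase, the energies are given in electronic energy and a barrier is counted from the complex of the two partners, unless something else is named. The bond orders are of Wiberg's kind, in the IAO basis.

The atom pairs to look at are C2 with C1 and C7 with C9. In the calculation, the point at 2% of the stretch of the path in which the bonds change has an electronic energy at B3LYP-D3(BJ)/def2-SVP in the gas phase of 1.4 kcal/mol above the complex of the two partners, with 2.93 Å for C2-C1 (bond order 0.06), 2.90 Å for C7-C9 (0.07).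

Where does the transition state lie? 35% of the stretch of the path in which the bonds change lies before the transition state.

How high is the barrier? The calculation gives a barrier of 3.3 kcal/mol at B3LYP-D3(BJ)/def2-SVP in the gas phase, in electronic energy, above the complex of the two partners. Beside it stands a barrier of 5.5 kcal/mol at ωB97M-V/def2-TZVP//B3LYP-D3(BJ)/def2-SVP in the gas phase, in electronic energy, above the complex of the two partners.

How far have the forming bonds changed at the transition state? At the transition state the two forming bonds stand, on average, at 22% of their change in bond order; under 40% counts as early and over 60% as late, so it is early; the per cent of the stretch measures something else, the place on the way. The reacting atoms form a ring of five atoms at the transition state, and its shape is endo, with the cyanomethyl group as the reference group. The path runs in one stage.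

The bonds to look at again are C2-C1 and C7-C9. The point at 99% of the stretch of the path in which the bonds change has an electronic energy at B3LYP-D3(BJ)/def2-SVP in the gas phase of 40.9 kcal/mol below the complex of the two partners, with 1.80 Å for C2-C1 (bond order 0.88), 1.61 Å for C7-C9 (0.93). From the point at 99% of that stretch the energy has 12.9 kcal/mol yet to fall to the minimum at the product end of the path. The computed step has a -53.8 kcal/mol reaction energy at B3LYP-D3(BJ)/def2-SVP in the gas phase, in electronic energy, between the minima at the two ends of the path.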